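A: Here is the step as drawn: `CC[C:6]1=[CH:1][CH:8]=[CH:7][C@:5]1(C)[CH:3]=O>>CC[C:6]1=[C:5](C)[C@@H:7]([CH:3]=O)[CH:8]=[CH:1]1`. At first sight the forecaster thought that the formyl carbon C3 would leave the saturated ring carbon C5 and attach to the neighbouring ring carbon C7.

B: What can be read off the drawing before anyone guesses at anything?

A: The step drawn here, read from left to right, is a [1,5]-sigmatropic shift of an acyl group around a cyclopentadiene ring. In the reactant, C5 carries the methyl group and the formyl group, and it is joined to C6 and C7 in the ring. C6 bears the ethyl group on both sides of the arrow. Both sides show a five-membered ring.

B: Which bonds have to change?

A: C3-C7 forms and C3-C5 breaks. In the ring, C5-C6 rises to a double bond and C8-C1 rises to a double bond, while C7-C8 drops to a single bond and C1-C6 drops to a single bond. The methyl group stays on C5, and the formyl group ends up on C7.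

B: What structure did the forecaster imagine halfway through?

A: It pictured a bridged arrangement, with C3 bonded partly to both C5 and C7.

B: And what would such a bridge cost?

A: The forecaster reasoned that a formyl group should be an unusually good migrator. It expected the carbonyl carbon to be electron-poor, with a low-lying empty orbital. The pentadienyl fragment of the ring should donate into that orbital in the bridged structure, and that should bring the barrier below those of an alkyl group and even a hydrogen.

B: What would the two partial bonds look like?

A: The forecaster expected C3-C5 to be stretched less than C3-C7 would still be open. It judged the bridge to be close to symmetric, and it concluded that the transition state would be central.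

B: Now the calculation. Is there a proper saddle point?

A: Yes: the transition state has a single imaginary frequency of 472i cm-1.

B: Take the bond that breaks.

A: In the optimised structures the calculation has C3-C5 at 1.55 Å at the reactant end of the path, and next C3-C5 at 1.84 Å at the transition state. The forecast of 2.12 Å for C3-C5 was 0.28 Å too long.

B: And the bond that forms?

A: Its partner stands at C3-C7 at 1.83 Å, on the way to C3-C7 at 1.53 Å at the product end of the path. The blind forecast of 2.28 Å for C3-C7 at the transition state was 0.45 Å too long. For the next question, the charges are IAO charges and the bond orders are of Wiberg's kind, in the IAO basis.

B: How far has each of the two bonds come?

A: The transition state has a bond order of 0.48 for C3-C7 at the transition state beside a bond order of 0.46 for C3-C5. C3-C7 has made 49% of its change in bond order, and C3-C5 has made 51% of its change in bond order. Taking the pair, the two forming and breaking bonds have made 50% of their change in bond order on average. On the position of the transition state, the blind forecast that the transition state would be central holds: this is a central transition state.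

B: Do the two bonds keep pace along the path?

A: At the transition state, C3-C5 and C3-C7 are about equally far along. Along the path C3-C5 and C3-C7 change together, and along the path the bonds change in one stage. In the imaginary mode, the motion is shared: C3-C7 makes up 52% of the stretching of the two forming and breaking bonds in the imaginary mode, and C3-C5 makes up 48% of the stretching of the two forming and breaking bonds in the imaginary mode.

B: What about the ring bonds at that point?

A: The ring has a bond order of 1.25 for C5-C6 at the transition state and a bond order of 1.44 for C8-C1. Beside these stand a bond order of 1.31 for C7-C8 and a bond order of 1.41 for C1-C6.

B: That leaves the energies.

A: Unless the sentence names something else, read every energy as electronic energy at B3LYP-D3(BJ)/def2-SVP in the gas phase and every barrier as measured from the minimum at the reactant end of the path. For the overall step the calculation has a -0.2 kcal/mol reaction energy between the minima at the two ends of the path, in electronic energy at B3LYP-D3(BJ)/def2-SVP in the gas phase.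

B: And how high is the climb?

A: The step has to pass a 14.3 kcal/mol barrier above the minimum at the reactant end of the path, in electronic energy at B3LYP-D3(BJ)/def2-SVP in the gas phase. The blind forecast of 18.0 kcal/mol for the barrier in electronic energy above the minimum at the reactant end of the path at B3LYP-D3(BJ)/def2-SVP in the gas phase was 3.7 kcal/mol too high.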